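Two atoms carry the chemistry here, a sulfur and a silicon bonded to each other, and the sulfur stands on a cyclopropane carbon. That same carbon bears a benzene ring, and the fluorine of that ring sits on the position next to the cyclopropane. The reaction as drawn is `Fc1ccccc1C1([S@H+:7][SiH2-:1])CC1>>Fc1ccccc1C1([S:7][SiH3:1])CC1`.

The step drawn here, read from left to right, is a shift of a hydrogen from sulfur to silicon in the Lewis adduct of a silylene with a single thiol molecule, the second half of the insertion into the S-H bond, computed in the gas phase.

Each side of the drawing is a single molecule. On the left, the adduct has its charges written out: S7 carries a formal plus and Si1 a formal minus. S7 has three bonds in this structure, to the cyclopropane carbon, to Si1 and to H7. Si1 has three bonds as well, to S7 and to two hydrogens. On the right stands a neutral sulfide with no formal charge on either atom. S7 has two bonds in this structure, and Si1 has four, three of them to hydrogen. The hydrogen that changes place is H7. The new bond on the product side is Si1-H7, formed between the silicon and the hydrogen that sat on sulfur. The bond that is gone is S7-H7. Those are the only two bonds drawn as forming or breaking, and both of them involve H7.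

In this class one molecule becomes another; the geometries, the harmonic frequencies and the energies all come from one level, B3LYP-D3(BJ)/def2-SVP in the gas phase; for both reaction energies the reactant side's energy is taken off the product side's: a difference between the reactant and the product, each at its lowest located minimum; each species counts as an ideal gas at 1 atm, 298.15 K; what is called the entropy term is minus the temperature times the change of entropy: plus where entropy is lost, minus where it is gained. The electronic reaction energy of this step, -43.5 kcal/mol, becomes -42.0 kcal/mol in free energy: the correction amounts to +1.5 kcal/mol. The entropy term alone comes to +1.1 kcal/mol: as many molecules leave as entered, and what changes is mostly vibration; zero-point energy and thermal enthalpy make up the other +0.4 kcal/mol of the correction. Over all 17,607 computed steps in which one molecule becomes another, whatever their class, none larger than 26 non-hydrogen atoms, the corrections centre on a median of +0.1 kcal/mol, with four in five between -1.6 kcal/mol and +3.1 kcal/mol; for a step whose class is not counted, that gives the rule by the count of molecules: the electronic reaction energy as it stands, margin 3.0 kcal/mol. Within the class, over 141 counted steps, the correction has its median at +1.3 kcal/mol; +0.5 kcal/mol to +2.2 kcal/mol holds four of five; the step told here stands inside that range. Knowing the class sharpens the estimate: add 1.3 kcal/mol to the electronic reaction energy of a further step to reach the one in free energy, margin 0.9 kcal/mol, that range's farthest reach from its median, which covers at least four in five of the counted steps; it is the correction's spread that the margin measures: how accurate the reaction energy is at this level is another matter; this class's margin exceeds half of its median correction (0.9 kcal/mol against 1.3 kcal/mol): four in five counted steps are corrected the same way, by anything from +0.5 kcal/mol to +2.2 kcal/mol, so the class's rule gives the sign rather than the amount. On this step the rule by the count of molecules adds nothing: -43.5 kcal/mol against -42.0 kcal/mol computed, 1.5 kcal/mol apart, inside the count's margin of 3.0 kcal/mol. With the class's median instead, -43.5 kcal/mol plus 1.3 kcal/mol makes -42.2 kcal/mol, 0.2 kcal/mol away from the computed -42.0 kcal/mol, inside the class's margin of 0.9 kcal/mol; on this step the class's rule is the closer of the two.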